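`C[SiH2:9][CH2:7]/[CH:8]=[CH:2]/C1CCCC1`

A: Start with the groups as drawn. Si9 carries a methyl group and two hydrogens and is bonded to the methylene carbon C7. C7 is joined to C8, and C8 is doubly bonded to C2, which bears a cyclopentyl ring. The reaction as drawn is `C[SiH2:9][CH2:7]/[CH:8]=[CH:2]/C1CCCC1>>C[SiH2:9][C@@H:2](C1CCCC1)[CH:8]=[CH2:7]`.

B: Which bonds have to change?

A: Si9-C7 breaks and Si9-C2 forms. C7-C8 rises to a double bond, and C8-C2 drops to a single bond. As drawn, from left to right, this step is a 1,3-silyl shift of an allylsilane.

B: Si9 has to travel from C7 to C2, with C8 between them. At the transition state, is Si9 nearer to C7 or to C2?

A: Si9-C2 at the transition state, 2.32 Å, and Si9-C7, 2.35 Å, are about the same. For scale, the optimised structures have an Si9-C7 distance of 1.90 Å at the reactant end of the path and an Si9-C2 distance of 1.91 Å at the product end of the path.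

B: Do the bond orders tell the same story as those distances? How far has each bond come?

A: The bond orders are of Wiberg's kind, in the IAO basis and the charges are IAO charges, at B3LYP-D3(BJ)/def2-SVP. The saddle point carries a bond order of 0.27 for Si9-C2 at the transition state and a bond order of 0.26 for Si9-C7. Measured against the two ends of the path, Si9-C2 stands at 29% of its change in bond order, while Si9-C7 stands at 73% of its change in bond order. Si9-C7 is further along than Si9-C2 at the transition state.

B: And the two carbon-carbon bonds through C8?

A: The calculation has a bond order of 1.29 for C7-C8 at the transition state and a bond order of 1.29 for C8-C2.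

B: Where does the saddle point lie between reactant and product, and does anything interrupt the path?

A: The two forming and breaking bonds have made 51% of their change in bond order on average. This is a central transition state. The path has a single stage.

B: Does charge move as silicon travels? Compare the atoms at each end of the path with the saddle point.

A: For silicon, the computed charges run from 0.80 e on Si9 at the reactant end of the path to 0.89 e on Si9 at the transition state. For the carbon receiving it, they run from -0.15 e on C2 at the reactant end of the path to -0.27 e on C2 at the transition state.

B: How high is the barrier, and how much does the answer depend on the method?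

A: What follows is enthalpy at M06-2X/def2-TZVP on geometries from B3LYP-D3(BJ)/def2-SVP in the gas phase wherever nothing else is named, with each barrier counted from the reactant at its lowest located minimum. With the saddle point and the minima on both sides kept as optimised at B3LYP-D3(BJ)/def2-SVP, the barrier in enthalpy above the reactant at its lowest located minimum in the gas phase comes to 48.3 kcal/mol at B3LYP-D3(BJ)/def2-SVP, 47.2 kcal/mol at B3LYP-D3(BJ)/def2-TZVP, 46.2 kcal/mol at ωB97M-V/def2-TZVP, 48.8 kcal/mol at ωB97X-D/6-311+G(d,p) and 45.0 kcal/mol at M06-2X/def2-TZVP.

B: Does a polar continuum change that?

A: Going from the gas phase to the SMD (solvation model based on density) continuum model of acetonitrile at B3LYP-D3(BJ)/def2-SVP, in electronic energy, moves the barrier, counted from the reactant at its lowest located minimum, by 0.0 kcal/mol, which counts as about the same.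

B: Where does the step end?

A: The step closes with a reaction energy in enthalpy between the separate, relaxed molecules of the two sides at M06-2X/def2-TZVP//B3LYP-D3(BJ)/def2-SVP in the gas phase that comes to 2.8 kcal/mol.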